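`c1ccc([C:9](=[O:4])[N-:7][N+:5]#[C:2]c2ccncc2)cc1`

A phenyl ring sits on C9, next to O4 and N7, and a pyridine ring sits on C2, next to N5; that much the drawing shows, and a sceptic starts with nothing else: `c1ccc([C:9](=[O:4])[N-:7][N+:5]#[C:2]c2ccncc2)cc1>>c1ccc(-[c:9]2[o:4][c:2](-c3ccncc3)[n:5][n:7]2)cc1`. As drawn, from left to right, this step is a ring closure of an N-acyl nitrile imine to a 1,3,4-oxadiazole.

Read the left side atom by atom. C9 is doubly bonded to O4 and singly bonded to N7. N7 bears the formal negative charge and is joined to N5. N5 bears the formal positive charge and is triply bonded to C2. The pyridine ring is attached to C2 through the carbon opposite its ring nitrogen. So C2 and O4 stand at the two ends of a chain of five atoms: C2, N5, N7, C9, O4.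

The right side carries no formal charge. Its new ring has five members: one oxygen, two nitrogens and two carbons. The phenyl ring and the pyridine ring remain, one on each ring carbon.

The bond that forms as drawn is C2-O4. C9-O4 drops to a single bond, and N7-C9 rises to a double bond. C2-N5 is drawn triple on the left and stands in the ring on the right. Neither the phenyl ring nor the pyridine ring changes its connections in the drawing.

A drawing gives no energies and no distances, and those are the things to check. Bond orders are Wiberg bond orders in the IAO basis. Energies are given in electronic energy at B3LYP-D3(BJ)/def2-SVP in the gas phase, unless something else is named, and a barrier is counted from the minimum at the reactant end of the path. Along the path the bonds change in one stage.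

Take C2-O4. Where do its two atoms stand on the climb? At 25% of the stretch of the path in which the bonds change the electronic energy at B3LYP-D3(BJ)/def2-SVP in the gas phase is 6.2 kcal/mol above the minimum at the reactant end of the path, with C2-O4 at 2.35 Å (bond order 0.19).

Where, then, does the transition state lie? The transition state lies at 29% of the stretch of the path in which the bonds change.

Is that position early or late, judged by the bonds? Judged by how far the bond changes have come, the transition state is early.

How high does the transition state stand? The calculation gives a barrier in electronic energy above the minimum at the reactant end of the path at B3LYP-D3(BJ)/def2-SVP in the gas phase that comes to 6.3 kcal/mol. Beside it stands a barrier in electronic energy above the minimum at the reactant end of the path at ωB97M-V/def2-TZVP//B3LYP-D3(BJ)/def2-SVP in the gas phase that comes to 4.9 kcal/mol.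

At what point does C2-O4 reach the middle of its change? C2-O4 reaches half of its change at 63% of the stretch of the path in which the bonds change.

And further along, what do C2 and O4 show? At 96% of the stretch of the path in which the bonds change the electronic energy at B3LYP-D3(BJ)/def2-SVP in the gas phase is 20.2 kcal/mol below the minimum at the reactant end of the path, with C2-O4 at 1.48 Å (bond order 0.98).

At 96% of that stretch the path is not yet at its end: the energy there lies 12.7 kcal/mol above the minimum at the product end of the path. The calculation gives a reaction energy in electronic energy between the minima at the two ends of the path at B3LYP-D3(BJ)/def2-SVP in the gas phase that comes to -32.9 kcal/mol. This step's reaction energy is better taken from ωB97M-V/def2-TZVP, which on the same geometries gives -42.1 kcal/mol.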